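In `N#Cc1cccc([N:4]=[N+:1]=[N-:6])c1.CS(=O)(=O)[C:9](C)=[CH2:8]>>CS(=O)(=O)[C@@:9]1(C)[N:4](c2cccc(C#N)c2)[N:1]=[N:6][CH2:8]1` two bonds have to be made, N4-C9 and N6-C8. Nothing is broken outright as drawn: C9-C8 drops to a single bond, and N4-N1 drops to a single bond as well. N4 carries the aryl ring with its cyano group, C8 is the methylene end of the alkene, and C9 carries the methyl group and the methylsulfonyl group. The new ring has five atoms: N4, N1, N6, C8 and C9.

The step drawn here, read from left to right, is a 1,3-dipolar cycloaddition of an azide to an alkene.

Two things stay open. How high is the barrier at the level where the structures were found, and how far does that number differ at other levels? At the saddle point the reacting atoms form a ring of five atoms. That saddle point and the minima on both sides were optimised at B3LYP-D3(BJ)/def2-SVP, and every other level below is a single point on those geometries.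

Unless the sentence names something else, read every energy as electronic energy at B3LYP-D3(BJ)/def2-SVP in the gas phase and every barrier as measured from the separated molecules. For the saddle point the calculation gives a barrier of 9.0 kcal/mol in electronic energy above the separated molecules at B3LYP-D3(BJ)/def2-SVP in the gas phase. The whole step comes out with a reaction energy of -32.5 kcal/mol in electronic energy between the separate, relaxed molecules of the two sides at B3LYP-D3(BJ)/def2-SVP in the gas phase.

What does B3LYP/6-31G(d) make of the same structures? On those geometries it yields a barrier of 20.9 kcal/mol in electronic energy above the separated molecules at B3LYP/6-31G(d)//B3LYP-D3(BJ)/def2-SVP in the gas phase. For the whole step it finds a reaction energy of -20.6 kcal/mol in electronic energy between the separate, relaxed molecules of the two sides at B3LYP/6-31G(d)//B3LYP-D3(BJ)/def2-SVP in the gas phase. As for the shift, in electronic energy in the gas phase, the change from B3LYP-D3(BJ)/def2-SVP to B3LYP/6-31G(d)//B3LYP-D3(BJ)/def2-SVP raises the barrier, counted from the separated molecules, by 11.9 kcal/mol.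

Next comes M06-2X/6-31G(d), which shares its basis set with the level just treated. What barrier belongs to it? On the same geometries it has a barrier of 14.4 kcal/mol in electronic energy above the separated molecules at M06-2X/6-31G(d)//B3LYP-D3(BJ)/def2-SVP in the gas phase. The step as a whole carries a reaction energy of -35.7 kcal/mol in electronic energy between the separate, relaxed molecules of the two sides at M06-2X/6-31G(d)//B3LYP-D3(BJ)/def2-SVP in the gas phase. The shift reads the same way round: in electronic energy in the gas phase, the change from B3LYP-D3(BJ)/def2-SVP to M06-2X/6-31G(d)//B3LYP-D3(BJ)/def2-SVP raises the barrier, counted from the separated molecules, by 5.4 kcal/mol.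

What remains is ωB97X-D/def2-TZVP, where functional and basis set both differ from those of the two levels just treated. On those same geometries it delivers a barrier of 20.8 kcal/mol in electronic energy above the separated molecules at ωB97X-D/def2-TZVP//B3LYP-D3(BJ)/def2-SVP in the gas phase. For the whole step there is a reaction energy of -27.3 kcal/mol in electronic energy between the separate, relaxed molecules of the two sides at ωB97X-D/def2-TZVP//B3LYP-D3(BJ)/def2-SVP in the gas phase. Its shift closes the series: in electronic energy in the gas phase, the change from B3LYP-D3(BJ)/def2-SVP to ωB97X-D/def2-TZVP//B3LYP-D3(BJ)/def2-SVP raises the barrier, counted from the separated molecules, by 11.8 kcal/mol.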